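`CC(=O)[N-:4]/[N+:1](C)=[N:5]/C.COC[CH:2]=[CH2:8]>>COC[C@H:2]1[N:5](C)[N:1](C)[N:4](C(C)=O)[CH2:8]1`

`CC(=O)[N-:4]/[N+:1](C)=[N:5]/C.C1CC1[CH:2]=[CH2:8]>>CC(=O)[N:4]1[N:1](C)[N:5](C)[C@@H:2](C2CC2)[CH2:8]1`

Read from left to right, both reactions drawn here are of one class: each is a 1,3-dipolar cycloaddition of an azimine to an alkene.

The methoxymethyl member and the cyclopropyl member start from the same azimine, a chain of three nitrogens. N4 carries an acetyl group and the formal negative charge, N1 in the middle carries a methyl group and the formal positive charge, and N5 at the other end carries a methyl group and a double bond to N1. Each partner is a terminal alkene, with C8 as the methylene end and C2 as the inner carbon. The bond changes are common to both members. Two bonds form: N5-C2 and N4-C8. No bond breaks as drawn. N5-N1 drops to a single bond, and C2-C8 drops to a single bond. The one group that is changed sits on C2, an atom that gains a bond. In the methoxymethyl member it is a methylene carbon holding a methoxy group; in the cyclopropyl member it is a three-membered carbon ring attached through one of its ring carbons. Each product is a neutral, saturated five-membered ring of three nitrogens and two carbons. The ring runs C2, N5, N1, N4, C8 and back to C2, with the changed group on C2, methyl groups on N5 and N1, and the acetyl group on N4.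

The barriers are given in electronic energy, in the gas phase; which barrier is the lower is said only for gaps over 1.0 kcal/mol; no structure is optimised anew for either level: the geometries are those of B3LYP-D3(BJ)/def2-SVP; both members' barriers are counted from the separated molecules. The members are compared by their endo transition states, and the exo ones are left out.

The methoxymethyl member comes to a barrier of 3.4 kcal/mol at B3LYP-D3(BJ)/def2-SVP, the cyclopropyl member to one of 7.7 kcal/mol; the methoxymethyl member's is the lower by 4.3 kcal/mol.

At B3LYP-D3(BJ)/def2-TZVP the calculation gives 10.5 kcal/mol for the methoxymethyl member and 13.6 kcal/mol for the cyclopropyl member: the two lie 3.1 kcal/mol apart, and the methoxymethyl member has the lower barrier.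

The methoxymethyl member's barrier moves by +7.1 kcal/mol from B3LYP-D3(BJ)/def2-SVP to B3LYP-D3(BJ)/def2-TZVP, the cyclopropyl member's by +5.9 kcal/mol; the gap between the two, counted as the cyclopropyl member's barrier less the methoxymethyl member's, changes from +4.3 kcal/mol to +3.1 kcal/mol, by 1.2 kcal/mol.

For the 133 pairs counted in this class, which 124 reactions make up, a gap moves by 0.8 kcal/mol in the median where a barrier moves by 6.3 kcal/mol (sizes alone), and by 1.5 kcal/mol or less in eight pairs of ten; 78 of the pairs have a gap that is called at B3LYP-D3(BJ)/def2-SVP: at B3LYP-D3(BJ)/def2-TZVP the order is kept in 55 of these, turned round in none and too close to call in 23; this pair is among those counted.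

For a further pair of this class, carry the gap over from B3LYP-D3(BJ)/def2-SVP to B3LYP-D3(BJ)/def2-TZVP unchanged and allow 1.5 kcal/mol, which covers eight cases of ten; a single barrier is another matter: its median move, 6.3 kcal/mol, is at least twice the gap's, 0.8 kcal/mol; these numbers are on the change of level alone, not on how true either level is.

Worked on this pair: a move of 1.2 kcal/mol, within the allowance of 1.5 kcal/mol; the order of the two holds, with the methoxymethyl member the lower at B3LYP-D3(BJ)/def2-SVP as at B3LYP-D3(BJ)/def2-TZVP.

How often such an estimate holds was counted on some computed cases of the class; for further cases it may hold less often.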